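`CC(=O)[N-:5]/[N+:7](C)=[N:6]/C.CO/[CH:3]=[CH:1]/C>>CO[C@@H:3]1[N:5](C(C)=O)[N:7](C)[N:6](C)[C@H:1]1C`

`C/[N:6]=[N+:7](\C)[N-:5]C(=O)C(F)(F)F.CO/[CH:3]=[CH:1]/C>>CO[C@H:3]1[N:5](C(=O)C(F)(F)F)[N:7](C)[N:6](C)[C@@H:1]1C`

The pair shown is made of two reactions of a single class: from left to right as drawn, a 1,3-dipolar cycloaddition of an azimine to an alkene each time.

The acetyl member carries an acetyl group on N5 and the trifluoroacetyl member a trifluoroacetyl group: three fluorines stand in place of the three hydrogens of the acetyl methyl. On the left-hand side of each reaction stand two separate molecules. One is the azimine, a chain of three nitrogens, N6, N7 and N5, with a methyl group on N6, a methyl group on N7 and the acyl group on N5; N6 and N7 are joined by a double bond, N7 has a formal plus charge and N5 a formal minus charge. The other is the alkene, with C1 doubly bonded to C3, a methyl group on C1 and a methoxy group on C3. On the right-hand side stands one neutral molecule, a five-membered ring of C3, N5, N7, N6 and C1. The right-hand side has two bonds that the left-hand side has not: N6-C1 and N5-C3 are new. C1-C3 drops to a single bond, N6-N7 drops to a single bond, and the two formal charges are gone. The acyl group is bound to N5 on both sides, so in each reaction it sits on an atom whose bonds change. The fluorines sit further off, on the carbon next to the carbonyl carbon, and the carbonyl carbon is the atom bound to N5.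

In the solvent model no structure is relaxed again: reactants and products stand as optimised in the gas phase; either member's reaction energy is a difference between the separate, relaxed molecules of the two sides: right-hand side less left-hand side; two reaction energies within 1.0 kcal/mol of each other are too close to call; otherwise the more negative one is named as the lower; the four reaction energies are electronic energies, computed at B3LYP-D3(BJ)/def2-SVP. In the gas phase the acetyl member shows a reaction energy of -50.6 kcal/mol, the trifluoroacetyl member one of -45.0 kcal/mol; the two differ by 5.6 kcal/mol, with the acetyl member the lower. The acetyl member has a reaction energy of -47.2 kcal/mol in a conductor-like polarizable continuum model of toluene, the trifluoroacetyl member one of -40.8 kcal/mol, so that the acetyl member lies 6.4 kcal/mol lower. The difference, the trifluoroacetyl member's reaction energy less the acetyl member's, is itself a reaction energy: that of a formal exchange, the trifluoroacetyl member's reaction run forwards and the acetyl member's run backwards. As the medium changes, the acetyl member's reaction energy shifts by +3.4 kcal/mol, the trifluoroacetyl member's by +4.2 kcal/mol; that takes the difference from +5.6 kcal/mol to +6.4 kcal/mol: a change of 0.8 kcal/mol. For this class the count runs over 289 pairs, which draw on 214 reactions: the median shift of a reaction energy is 3.3 kcal/mol in size, the median change of a difference 0.5 kcal/mol; eight in ten differences change by 0.9 kcal/mol or less; a lower member is named in the gas phase in 224 pairs; in the conductor-like model of toluene that member stays lower in 207, gives way in none, and the call is too close in 17; this pair is part of that count. If a further pair from the class is to be judged, take the difference in the conductor-like model of toluene to be its value in the gas phase: within 0.9 kcal/mol of that value eight times out of ten; of the 224 ranked pairs the ranking survives in 207; one reaction energy alone shifts by 3.3 kcal/mol in the median, at least double the 0.5 kcal/mol of a difference; the counts compare one setting with the other and give no verdict on the continuum model. In this pair the difference changes by 0.8 kcal/mol, within the rule's 0.9 kcal/mol; the ranking is the same both times: the acetyl member lies lower in the gas phase and in the conductor-like model of toluene.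

How often such an estimate holds was counted on some computed cases of the class; for further cases it may hold less often.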